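Take nothing beyond what is drawn: `CO[C:1]1=[C:8](OC(C)=O)[CH2:2][C:4](=O)[O:6][CH2:3]1>>CO[C:1]([C:8](OC(C)=O)=[CH2:2])=[CH2:3].O=[C:4]=[O:6]`. The reactant is a six-membered ring with one oxygen in it. A methoxy group sits on C1 and an acetate ester group on C8, and these two carbons share the ring double bond. C2 is a methylene between C8 and the carbonyl carbon C4. C3 is a methylene between C1 and the ring oxygen O6.

What has to change? C2-C4 breaks and C3-O6 breaks. C2-C8 rises to a double bond, C1-C3 rises to a double bond, O6-C4 rises to a double bond, and C8-C1 drops to a single bond.

The step drawn here, read from left to right, is a retro-hetero-Diels-Alder loss of carbon dioxide from a 3,6-dihydro-2-pyranone to a diene.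

That leaves the open matters. How high is the saddle point between these structures? From where is its height counted? Does the number stay put when the level or the medium changes?

The terms come first: the level is ωB97M-V/def2-TZVP//B3LYP-D3(BJ)/def2-SVP in the gas phase and the energies are given in electronic energy, unless something else is named; a barrier is counted from the reactant at its lowest located minimum.

How high, then? The calculation has a barrier of 46.0 kcal/mol in electronic energy above the reactant at its lowest located minimum at ωB97M-V/def2-TZVP//B3LYP-D3(BJ)/def2-SVP in the gas phase.

Is there a second place to count from? The path from the saddle point back toward the reactant ends at a minimum, and that minimum is a starting point of its own. For it, the climb comes out as a barrier of 44.8 kcal/mol in electronic energy above the minimum at the reactant end of the path at ωB97M-V/def2-TZVP//B3LYP-D3(BJ)/def2-SVP in the gas phase.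

Does the height hang on the method? Hold the structures still and change the energy evaluation alone. Keeping the structures of the saddle point and of the minima on both sides as B3LYP-D3(BJ)/def2-SVP gave them, the barrier in electronic energy above the reactant at its lowest located minimum in the gas phase is 40.1 kcal/mol at B3LYP-D3(BJ)/def2-SVP, 39.4 kcal/mol at B3LYP-D3(BJ)/6-31G(d), 44.5 kcal/mol at ωB97X-D/6-311+G(d,p), 45.8 kcal/mol at ωB97X-D/def2-TZVP and 46.0 kcal/mol at ωB97M-V/def2-TZVP.

What does each change amount to beside the level of the geometry? Going from B3LYP-D3(BJ)/def2-SVP to B3LYP-D3(BJ)/6-31G(d)//B3LYP-D3(BJ)/def2-SVP, in electronic energy in the gas phase, moves the barrier, counted from the reactant at its lowest located minimum, by 0.7 kcal/mol, which counts as about the same. In the second comparison, going from B3LYP-D3(BJ)/def2-SVP to ωB97X-D/6-311+G(d,p)//B3LYP-D3(BJ)/def2-SVP, in electronic energy in the gas phase, raises the barrier, counted from the reactant at its lowest located minimum, by 4.4 kcal/mol. In the third, going from B3LYP-D3(BJ)/def2-SVP to ωB97X-D/def2-TZVP//B3LYP-D3(BJ)/def2-SVP, in electronic energy in the gas phase, raises the barrier, counted from the reactant at its lowest located minimum, by 5.6 kcal/mol.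

Does a surrounding medium move the number? Going from the gas phase to a conductor-like polarizable continuum model of acetonitrile at B3LYP-D3(BJ)/def2-SVP, in electronic energy, lowers the barrier, counted from the reactant at its lowest located minimum, by 3.7 kcal/mol. A second model gives its own figure: going from the gas phase to the SMD (solvation model based on density) continuum model of acetonitrile at B3LYP-D3(BJ)/def2-SVP, in electronic energy, lowers the barrier, counted from the reactant at its lowest located minimum, by 3.3 kcal/mol. The other solvent comes next: going from the gas phase to a conductor-like polarizable continuum model of toluene at B3LYP-D3(BJ)/def2-SVP, in electronic energy, lowers the barrier, counted from the reactant at its lowest located minimum, by 1.8 kcal/mol. Again a second model: going from the gas phase to the SMD (solvation model based on density) continuum model of toluene at B3LYP-D3(BJ)/def2-SVP, in electronic energy, lowers the barrier, counted from the reactant at its lowest located minimum, by 1.3 kcal/mol.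

Where does the step lead? The calculation ends it at a reaction energy in electronic energy between the minima at the two ends of the path at ωB97M-V/def2-TZVP//B3LYP-D3(BJ)/def2-SVP in the gas phase that comes to -7.4 kcal/mol. Beside that stands a reaction energy in electronic energy between the minima at the two ends of the path at B3LYP-D3(BJ)/def2-SVP in the gas phase that comes to -7.6 kcal/mol.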